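The forecaster could see the drawn structures, the list of bonds that change, the level of theory and the medium; no energy, no length and no bond order of the calculation lay before it. The starting material is `C1=NCCO1`, a ring of five atoms that holds one oxygen, one nitrogen, a carbon-nitrogen double bond and two methylene groups. With labels on the reacting atoms the step reads `C1=NC[CH2:5][O:1]1>>C1=NC[C-:5]=[O+:1]1.[H][H]`. C5 is the methylene carbon bound to the ring oxygen O1, and it carries the two hydrogens H5a and H5b. As drawn, C5-H5a breaks, C5-H5b breaks, and H5a-H5b forms, so that dihydrogen `[H][H]` leaves from one and the same carbon. What remains is `[C-:5]1=[O+:1]C=NC1`, in which C5 bears a formal negative charge and O1 a formal positive charge, with a double bond drawn between them. The rest of the ring is drawn alike on both sides of the arrow.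

From these structures the forecaster reasoned toward a barrier in two steps. It reasoned that two hydrogens on the same carbon could join only through a tight arrangement of three centres, and that such an arrangement should be costly. It reasoned further that the divalent carbon left behind should make the step run against a steep energy gradient, and that donation from a lone pair on the neighbouring oxygen should ease this cost while leaving the climb a long one. The forecaster concluded that the barrier should fall in a very high range, and it guessed the middle of that range.

On the look of the saddle point, the forecaster argued that a step so costly in energy should have a late transition state. Its geometry was expected to look like the divalent carbon next to a compact dihydrogen fragment. For the lengths, the forecaster pictured the two carbon-hydrogen bonds as unequally stretched. C5-H5b was expected to be the one stretched past the midpoint of its breaking. The distance between the two hydrogens was expected to lie close to that of the free molecule.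

The geometry comes first. In the starting ring the calculation has a C5-H5a distance of 1.10 Å at the reactant end of the path and a C5-H5b distance of 1.10 Å. The optimised saddle point, which carries a single imaginary frequency of 934i cm-1, places the two departing hydrogens at an H5a-H5b distance of 0.94 Å at the transition state, against an H5a-H5b distance of 0.76 Å at the product end of the path. On this separation, the blind forecast of 0.95 Å for H5a-H5b at the transition state is 0.01 Å longer than the calculated value and counts as a hit. The next bond to ask about is the one that the forecaster singled out among the two to carbon. At the saddle point there is a C5-H5b distance of 1.28 Å. The forecast of 1.55 Å for C5-H5b is 0.27 Å longer than the calculated value. For the two bonds from carbon side by side, C5-H5a at the transition state, 1.83 Å, is longer than C5-H5b, 1.28 Å. The guess that C5-H5b would be the more stretched of the two does not hold.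

How far has each bond come at this point? For what follows, the bond orders are of Wiberg's kind, in the IAO basis and the charges are IAO charges. The three-membered ring of C5, H5a and H5b shows a bond order of 0.41 for H5a-H5b at the transition state, a bond order of 0.47 for C5-H5a and a bond order of 0.54 for C5-H5b. Outside this ring, the link to oxygen has a bond order of 1.17 for C5-O1. Counted as progress, the three forming and breaking bonds have made 45% of their change in bond order on average. The computed path adds that the path has a single stage, with a synchronicity of 0.94 at the transition state. As to where the saddle point lies between the two ends: the blind forecast that the transition state would be late does not hold: the saddle point is central.

The height of the climb remains. By convention, energies are given in electronic energy at B3LYP-D3(BJ)/def2-SVP in the gas phase, unless something else is named, and a barrier is counted from the minimum at the reactant end of the path. Between its two ends the path spans a reaction energy of 77.6 kcal/mol in electronic energy between the minima at the two ends of the path at B3LYP-D3(BJ)/def2-SVP in the gas phase. Single points on the same structures yield a barrier in electronic energy above the minimum at the reactant end of the path at M06-2X/def2-TZVP//B3LYP-D3(BJ)/def2-SVP in the gas phase that comes to 95.1 kcal/mol. A second functional returns a barrier in electronic energy above the minimum at the reactant end of the path at ωB97M-V/def2-TZVP//B3LYP-D3(BJ)/def2-SVP in the gas phase that comes to 92.5 kcal/mol. At the level of the geometries themselves the calculation finds a barrier in electronic energy above the minimum at the reactant end of the path at B3LYP-D3(BJ)/def2-SVP in the gas phase that comes to 89.9 kcal/mol. Against that number, the blind forecast of 85.0 kcal/mol for the barrier in electronic energy above the minimum at the reactant end of the path at B3LYP-D3(BJ)/def2-SVP in the gas phase lies 4.9 kcal/mol under the calculated value.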